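Picture yourself with the structures alone, and follow the forecaster. To the forecaster this was a hydrogen shift between two neighbouring ring carbons. You can read that off the drawing yourself. The reactant `Oc1n[nH:3][cH:1][cH:7]1` is a five-membered ring with two adjacent nitrogens, a hydroxyl group on one carbon, and a hydrogen, H7, on C7. In the product `OC1=[C+:7][CH2:1][NH:3][N-]1` that hydrogen stands on C1. The bond C7-H7 breaks and the bond C1-H7 forms. C1, C7 and H7 make up a ring of three atoms at the transition state. C1 ends with four single bonds, and C7 is drawn with a positive formal charge, balanced by a negative formal charge on a ring nitrogen.

What would such a step cost? The forecaster reasoned that the cost would come from two sources. It reasoned that the continuous pi system of the ring would be lost once C1 became tetrahedral. It also reasoned that the migrating hydrogen would have to pass through a three-centre arrangement in which it would be bonded properly to neither carbon. The forecaster thought that the lone pairs of the hydroxyl group and of the nitrogens might help the product somewhat, but it expected that help to be too small to make the step easy. On this reasoning it expected a very high barrier.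

Where on the path would the saddle point lie? The forecaster judged that the step should be strongly uphill, and it concluded that the transition state should look like the product rather than like the reactant. The forecaster therefore expected the forming bond to be already fairly short and the breaking bond to be clearly stretched.

Now turn to the calculation, geometry first. How long are the two bonds to H7 at the start and at the end? The calculation gives C7-H7 at 1.09 Å at the reactant end of the path, and at the other end it gives C1-H7 at 1.11 Å at the product end of the path. Keep these two values in mind as your yardsticks. At the saddle point the calculation finds 1.17 Å for C1-H7 and 1.61 Å for C7-H7 at the transition state. The vibrational analysis there gives a single imaginary frequency of 648i cm-1. Which of the two bonds carries that motion? In the calculation, C7-H7 makes up 94% of the stretching of the two forming and breaking bonds in the imaginary mode.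

Lengths are one way to look at H7; bond orders are another. A word on terms before you read them: by bond order is meant the Wiberg bond order in the IAO basis, by charge the IAO charge, at B3LYP-D3(BJ)/def2-SVP. The calculation gives a bond order of 0.69 for C1-H7 at the transition state and a bond order of 0.21 for C7-H7. How far along is each bond? By this count, C1-H7 has covered 77% of the way to its product bond order, and C7-H7 has covered 80% of the way to its product bond order. For the pair, on average the two forming and breaking bonds stand at 78% of their change in bond order. As for the course of the reaction, the path runs in one stage.

The ring skeleton around the shifting hydrogen deserves a glance too. The calculation gives a bond order of 1.16 for C1-C7 at the transition state and a bond order of 1.06 for N3-C1. And does H7 travel with any charge? At the start the calculation gives a charge of 0.15 e on H7 at the reactant end of the path. At the saddle point it gives a charge of 0.23 e on H7 at the transition state.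

Only now do you need energies, and they need a convention: unless something else is named, an energy here is an electronic energy at ωB97M-V/def2-TZVP on geometries from B3LYP-D3(BJ)/def2-SVP in the gas phase, and a barrier is counted from the minimum at the reactant end of the path. The climb to the saddle point comes out as a barrier of 81.0 kcal/mol in electronic energy above the minimum at the reactant end of the path at ωB97M-V/def2-TZVP//B3LYP-D3(BJ)/def2-SVP in the gas phase. And where does the path end? The calculation gives a reaction energy of 79.3 kcal/mol in electronic energy between the minima at the two ends of the path at ωB97M-V/def2-TZVP//B3LYP-D3(BJ)/def2-SVP in the gas phase.

That leaves the guesses, one at a time. On the height of the climb, the blind forecast of 75.0 kcal/mol for the barrier in electronic energy above the minimum at the reactant end of the path at ωB97M-V/def2-TZVP//B3LYP-D3(BJ)/def2-SVP in the gas phase came out 6.0 kcal/mol too low. On the place of the saddle point along the path, the blind forecast that the transition state would be late holds: the saddle point is late. On the forming bond, the blind forecast of 1.28 Å for C1-H7 at the transition state came out 0.11 Å too long, which counts as a hit. On the breaking bond, the forecast of 1.42 Å for C7-H7 came out 0.19 Å too short.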